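The question is what happens, bond by bond, and how high the barrier stands, in the step `FC(F)(F)c1cccc[n:6]1.C[C:4](=[O:2])[O:3][OH:5]>>FC(F)(F)c1cccc[n+:6]1[O-:5].C[C:4]([OH:2])=[O:3]`. The ring of the first partner has six atoms, one of them a nitrogen. That nitrogen is N6, and the trifluoromethyl group sits on the ring carbon beside it. In the second partner, O5 bears H5 and is bonded to O3. O3 is bonded to C4, which also bears the doubly bonded O2 and a methyl group.

As drawn, from left to right, this step is an oxidation of a pyridine at nitrogen to its N-oxide by a peracid.

Read from the drawing, N6-O5 and H5-O2 form, while O5-H5 and O5-O3 break. On the right of the drawing, C4-O2 drops to a single bond and O3-C4 rises to a double bond.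

The forecaster reasoned that the trifluoromethyl group would weaken N6 as a nucleophile and raise the barrier. The forecaster pictured the lone pair of N6 reaching O5 along the line of O5-O3. The new N6-O5 bond should form as O5-O3 lengthened. The forecaster argued that H5 would still sit mostly on O5 at the saddle point. The proton should slide across to O2 after the saddle, once O5 turned negative and O2 turned basic. The forecaster concluded that N6-O5 would change before H5-O2. The forecaster judged that the transition state would be central. The path should run in two stages through a single transition state: oxygen transfer and then proton relay.

In what comes next, barriers are counted from the complex of the two partners; unless something else is named they are given in electronic energy, in the gas phase, at B3LYP-D3(BJ)/def2-SVP. Throughout, by bond order is meant the Wiberg bond order in the IAO basis.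

On the path, N6 and O5 are the atoms to watch: at 4% of the stretch of the path in which the bonds change the electronic energy at B3LYP-D3(BJ)/def2-SVP in the gas phase is 15.2 kcal/mol above the complex of the two partners, with N6-O5 at 2.18 Å (bond order 0.08), H5-O2 at 1.73 Å (0.10), O5-H5 at 0.99 Å (0.73), O5-O3 at 1.49 Å (0.89).

Where does the transition state lie? The transition state lies at 53% of the stretch of the path in which the bonds change. The climb to it comes out as a 34.7 kcal/mol barrier in electronic energy above the complex of the two partners at ωB97M-V/def2-TZVP//B3LYP-D3(BJ)/def2-SVP in the gas phase. The same saddle point gives a 29.4 kcal/mol barrier in electronic energy above the complex of the two partners at B3LYP-D3(BJ)/def2-SVP in the gas phase. The blind forecast of 21.0 kcal/mol for the barrier in electronic energy above the complex of the two partners at B3LYP-D3(BJ)/def2-SVP in the gas phase lies 8.4 kcal/mol under the calculated value.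

Which of the bonds at O5 is further along at that point? O5-O3 is further along than N6-O5 at the transition state, and N6-O5 is further along than O5-H5 at the transition state. On its position, the blind forecast that the transition state would be central does not hold: judged by how far the bond changes have come at the transition state, 36% on average (under 40% early, over 60% late), the transition state is early; the per cent of the stretch says where it lies on the way, which is another measure.

Do the bonds change together or one after the other? Along the path H5-O2 lags behind O5-O3. As to the sequence, the blind forecast that N6-O5 would change before H5-O2 along the path has the numbers leaning in its favour: they put N6-O5 ahead, though not by enough on every measure for a firm call. The forecast that the path would run in two stages does not hold: the path runs in one stage.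

The hydrogen H5 comes next, with its bonds to O5 and O2: at 73% of the stretch of the path in which the bonds change the electronic energy at B3LYP-D3(BJ)/def2-SVP in the gas phase is 23.8 kcal/mol above the complex of the two partners, with N6-O5 at 1.57 Å (bond order 0.83), H5-O2 at 1.33 Å (0.38), O5-H5 at 1.17 Å (0.48), O5-O3 at 2.12 Å (0.15).

The point at 73% of that stretch is not the path's end: its energy stands 44.6 kcal/mol above the minimum at the product end of the path. The step has a reaction energy of -20.8 kcal/mol in electronic energy between the minima at the two ends of the path at B3LYP-D3(BJ)/def2-SVP in the gas phase.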